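`C1CCC([C:8]([CH:2]=[C:4]=[O:5])=[O:10])C1.C[C:9]#[CH:7]>>C[c:9]1[c:4](=[O:5])[cH:2][c:8](C2CCCC2)[o:10][cH:7]1`

`Brc1ccc([C:8]([CH:2]=[C:4]=[O:5])=[O:10])cc1.C[C:9]#[CH:7]>>C[c:9]1[c:4](=[O:5])[cH:2][c:8](-c2ccc(Br)cc2)[o:10][cH:7]1`

Read from left to right, both reactions drawn here are of one class: each is a [4+2] cycloaddition of an alpha-oxoketene with an alkyne to a 4H-pyran-4-one.

In both reactions the alkyne partner is propyne, with a methyl group on C9 and a hydrogen on C7, and the alpha-oxoketene has one common framework: C8 carries the ketone oxygen O10 and is bonded to C2, and C2, bearing a hydrogen, is doubly bonded to the ketene carbon C4, which carries O5. Two bonds form, O10-C7 and C4-C9, and no bond breaks as drawn. C8-C2 rises to a double bond. O10-C8 drops to a single bond, and so does C2-C4. C7-C9 goes from a triple bond to a double bond. The one group that is changed sits on C8: in the cyclopentyl member it is a saturated five-membered carbon ring, joined through one ring carbon; in the 4-bromophenyl member it is a benzene ring, joined through one ring carbon, with bromine on the ring carbon opposite. C8 takes part in neither new bond, and it is the direct neighbour of O10, one end of O10-C7. Each product holds a six-membered ring with one oxygen atom. In the cyclopentyl member and the 4-bromophenyl member alike, that ring runs O10, C7, C9, C4, C2, C8 and back to O10, with a ring carbonyl at C4, the methyl group on C9 and the changed group on C8.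

The geometries come from B3LYP-D3(BJ)/def2-SVP for both kinds of energy, the harmonic frequencies from the same level; for either member a barrier is the height above the separated molecules; the numbers compared are barriers at B3LYP-D3(BJ)/def2-SVP in the gas phase; at 1.0 kcal/mol or less a gap counts as too close to call; the zero-point-corrected energy is the electronic energy plus the zero-point energy of the harmonic vibrations. For the cyclopentyl member the barrier in electronic energy is 18.1 kcal/mol, for the 4-bromophenyl member it is 16.3 kcal/mol; between the two lies a gap of 1.8 kcal/mol, the 4-bromophenyl member being the lower. The cyclopentyl member comes to a barrier of 19.4 kcal/mol in the zero-point-corrected energy, the 4-bromophenyl member to one of 17.6 kcal/mol: the two lie 1.8 kcal/mol apart, and the 4-bromophenyl member has the lower barrier. With the change of the kind of energy the cyclopentyl member's barrier moves by +1.3 kcal/mol and the 4-bromophenyl member's by +1.3 kcal/mol; the gap, the 4-bromophenyl member's barrier less the cyclopentyl member's, stays at -1.8 kcal/mol: no move, to the tenth. For the 299 pairs counted in this class, which 216 reactions make up, the median size of a barrier's move is 1.0 kcal/mol, that of a gap's move 0.1 kcal/mol; 0.2 kcal/mol or less holds for eight of ten gaps; 196 of the pairs have a gap that is called in electronic energy: in the zero-point-corrected energy the order is kept in 194 of these, turned round in none and too close to call in 2; this pair is among those counted. Where a further pair of the class comes in, the gap in the zero-point-corrected energy is estimated as the gap in electronic energy, plus or minus 0.2 kcal/mol in eight cases of ten; the barriers themselves move at least twice as far: 1.0 kcal/mol in the median against 0.1 kcal/mol; none of these numbers says how accurate the harmonic treatment is. For this pair the gap's move is 0.0 kcal/mol: within the 0.2 kcal/mol of eight in ten; the order of the two holds, with the 4-bromophenyl member the lower in electronic energy as in the zero-point-corrected energy.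

How often such an estimate holds was counted on some computed cases of the class; for further cases it may hold less often.

On the same geometries the more reliable ωB97M-V/def2-TZVP gives electronic barriers of 25.8 kcal/mol for the cyclopentyl member and 24.5 kcal/mol for the 4-bromophenyl member.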